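Start with the drawing, and keep your eye on the atoms that carry the change: `CS[C:5](=[S:4])[O:8][c:2]1ccccc1-c1ccncc1>>CS[C:5]([S:4][c:2]1ccccc1-c1ccncc1)=[O:8]`. On the left, C2 is a carbon of the benzene ring and is bound to O8, and the ring carbon next to C2 carries a pyridine ring. O8 is bound to C5. C5 has a double bond to S4, and its third neighbour is the sulfur of a methylthio group. On the right, C2 is bound to S4, and C5 has a double bond to O8. The step drawn here, read from left to right, is a 1,3 shift of an aryl group from oxygen to sulfur in O-aryl thiono compounds.

Which bonds have to change? C2-S4 forms and C2-O8 breaks. In the same step, O8-C5 rises to a double bond and C5-S4 drops to a single bond. What is open for you now? How far is C2 from O8 and S4 at the saddle point, how far has each bond come, and what happens to the charge on those two atoms?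

Take the distances. The optimised saddle point has lengths of 2.33 Å for C2-S4 and 1.89 Å for C2-O8 at the transition state, and it has a single imaginary frequency of 547i cm-1. For scale, the ends of the path give C2-O8 at 1.39 Å at the reactant end of the path and C2-S4 at 1.79 Å at the product end of the path.

How far has each bond come? You need a measure for that: by bond order is meant the Wiberg bond order in the IAO basis, by charge the IAO charge, at B3LYP-D3(BJ)/def2-SVP. C2-S4 has covered 51% of the way to its product bond order at the transition state, and C2-O8 has covered 57% of the way to its product bond order. And the other two bonds? The saddle point has O8-C5 with a bond order of 1.44 and C5-S4 with a bond order of 1.31. Where does this point lie between reactant and product? On average the two forming and breaking bonds stand at 54% of their change in bond order, and the transition state is central. How many stages are there? The path has a single stage.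

What about the charge? O8 and S4 begin as O8 with a charge of -0.29 e at the reactant end of the path and S4 with a charge of -0.16 e. Next you have O8 with a charge of -0.37 e at the transition state and S4 with a charge of -0.05 e.

Now, how high is the climb? The level is ωB97M-V/def2-TZVP//B3LYP-D3(BJ)/def2-SVP in the gas phase, the energies are given in electronic energy and a barrier is counted from the reactant at its lowest located minimum, unless something else is named. The calculation gives a 43.3 kcal/mol barrier at ωB97M-V/def2-TZVP//B3LYP-D3(BJ)/def2-SVP in the gas phase, in electronic energy, above the reactant at its lowest located minimum. And where does the step end? It ends with a reaction energy of -13.6 kcal/mol at ωB97M-V/def2-TZVP//B3LYP-D3(BJ)/def2-SVP in the gas phase, in electronic energy, between the reactant and the product, each at its lowest located minimum.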